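Notes on this step, starting at the reactant end of the path, with the two partners as drawn: `COC[NH2+:9][BH3-:6].Clc1ccccc1[CH:7]=[O:2]>>COC[NH:9][BH2:6].Clc1ccccc1[CH2:7][OH:2]`. The step drawn here, read from left to right, is a transfer of two hydrogens from an amine borane to a carbonyl group.

Left side, first partner: N9 carries H9, a second hydrogen and the methoxymethyl group, and it is bonded to B6. B6 carries H6 and two further hydrogens. N9 has a formal plus charge and B6 a formal minus charge, so this partner is neutral overall. Left side, second partner: C7 is double-bonded to O2, carries one hydrogen and is joined to a six-membered ring, and chlorine stands on the ring carbon next to the one that bears C7.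

Reading across the arrow, H9 moves from N9 to O2, and H6 moves from B6 to C7. So two bonds break, H9-N9 and B6-H6, and two new bonds form, H9-O2 and H6-C7. C7-O2 drops to a single bond. On the right, N9 and B6 carry no formal charges. The methoxymethyl group and the chlorine stand on both sides as drawn.

Energies and bond orders come in from here. For these notes, unless something else is named, barriers are counted from the complex of the two partners and given in electronic energy, in the gas phase, at B3LYP-D3(BJ)/def2-SVP. Also, by bond order is meant the Wiberg bond order in the IAO basis, by charge the IAO charge.

Where does the transition state lie? The transition state lies at 39% of the stretch of the path in which the bonds change.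

How high does it stand? The calculation gives a 10.9 kcal/mol barrier in electronic energy above the complex of the two partners at B3LYP-D3(BJ)/def2-SVP in the gas phase, next to a 13.7 kcal/mol barrier in electronic energy above the complex of the two partners at ωB97M-V/def2-TZVP//B3LYP-D3(BJ)/def2-SVP in the gas phase.

Is the transition state early or late, going by the four bonds? At the transition state the four forming and breaking bonds stand, on average, at 38% of their change in bond order; under 40% counts as early and over 60% as late, so it is early; the per cent of the stretch measures something else, the place on the way. Along the path the bonds change in one stage.

How far have the bonds at H9 and H6 come by the middle of the stretch? 50% of the way along the stretch of the path in which the bonds change, the electronic energy at B3LYP-D3(BJ)/def2-SVP in the gas phase lies 5.5 kcal/mol above the complex of the two partners; H9-O2 measures 1.09 Å (bond order 0.58), H6-C7 measures 1.20 Å (0.67), H9-N9 measures 1.41 Å (0.30), B6-H6 measures 1.52 Å (0.26).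

O2 is the atom that takes up H9, and C7 is the atom that takes up H6.

Where do H9 and H6 stand at the far side of the stretch? 100% of the way along that stretch, the energy lies at -9.8 kcal/mol; H9-O2 measures 0.97 Å (bond order 0.80), H6-C7 measures 1.11 Å (0.90), H9-N9 measures 1.91 Å (0.07), B6-H6 measures 2.14 Å (0.04).

At 100% of that stretch the path is not yet at its end: the energy there lies 4.1 kcal/mol above the minimum at the product end of the path. The step as computed has a reaction energy that comes to -13.9 kcal/mol in electronic energy between the minima at the two ends of the path at B3LYP-D3(BJ)/def2-SVP in the gas phase.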